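Exam question: which number is "the barrier" of the step `CC(=O)O[C@@H:8]1[C:7](=O)[CH:2]=[C:9]1Cl>>CC(=O)O/[CH:8]=[C:9](\Cl)[CH:2]=[C:7]=O`, when one saddle point can be quoted in several ways?

Answer: the reactant `CC(=O)O[C@@H:8]1[C:7](=O)[CH:2]=[C:9]1Cl` holds a four-membered ring. C8 bears the acetoxy group and a hydrogen, and it is bonded to the carbonyl carbon C7 and to C9, which bears the chlorine. C2 bears a hydrogen and stands between C7 and C9. The product `CC(=O)O/[CH:8]=[C:9](\Cl)[CH:2]=[C:7]=O` has an open chain. C7-C8 breaks, so the ring opens. C2-C9 drops to a single bond, C9-C8 rises to a double bond, and C7-C2 rises to a double bond.

As drawn, from left to right, this step is an electrocyclic ring opening of a cyclobutenone to a vinylketene.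

How high does the saddle point of this step lie? From which starting point is that height counted? How far does the number move with the level of theory, and how far with the medium? Where does the step end?

Any count of energy needs its convention stated: what follows is electronic energy at ωB97M-V/def2-TZVP on geometries from B3LYP-D3(BJ)/def2-SVP in the gas phase wherever nothing else is named, with each barrier counted from the reactant at its lowest located minimum. The calculation gives a barrier of 24.2 kcal/mol in electronic energy above the reactant at its lowest located minimum at ωB97M-V/def2-TZVP//B3LYP-D3(BJ)/def2-SVP in the gas phase.

This step starts from one molecule. Counted from the start of the path itself, the saddle point stands at a barrier of 24.2 kcal/mol in electronic energy above the minimum at the reactant end of the path at ωB97M-V/def2-TZVP//B3LYP-D3(BJ)/def2-SVP in the gas phase.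

Now the level of theory: what does each level give on one set of geometries? With the saddle point and the minima on both sides kept as optimised at B3LYP-D3(BJ)/def2-SVP, the barrier in electronic energy above the reactant at its lowest located minimum in the gas phase comes to 20.2 kcal/mol at B3LYP-D3(BJ)/def2-SVP, 20.2 kcal/mol at B3LYP/6-31G(d), 24.6 kcal/mol at ωB97X-D/6-311+G(d,p), 25.3 kcal/mol at ωB97X-D/def2-SVP and 24.2 kcal/mol at ωB97M-V/def2-TZVP.

Each of the other levels can also be set against the level of the geometries themselves, which has a barrier of 20.2 kcal/mol in electronic energy above the reactant at its lowest located minimum at B3LYP-D3(BJ)/def2-SVP in the gas phase. For the first comparison, in electronic energy in the gas phase, the change from B3LYP-D3(BJ)/def2-SVP to B3LYP/6-31G(d)//B3LYP-D3(BJ)/def2-SVP moves the barrier, counted from the reactant at its lowest located minimum, by 0.0 kcal/mol, which counts as about the same. For the second, in electronic energy in the gas phase, the change from B3LYP-D3(BJ)/def2-SVP to ωB97X-D/6-311+G(d,p)//B3LYP-D3(BJ)/def2-SVP raises the barrier, counted from the reactant at its lowest located minimum, by 4.4 kcal/mol. For the third, in electronic energy in the gas phase, the change from B3LYP-D3(BJ)/def2-SVP to ωB97X-D/def2-SVP//B3LYP-D3(BJ)/def2-SVP raises the barrier, counted from the reactant at its lowest located minimum, by 5.1 kcal/mol.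

Two solvents come next, each under two continuum models. For the first solvent, going from the gas phase to a conductor-like polarizable continuum model of acetonitrile at B3LYP-D3(BJ)/def2-SVP, in electronic energy, raises the barrier, counted from the reactant at its lowest located minimum, by 1.4 kcal/mol, and going from the gas phase to the SMD (solvation model based on density) continuum model of acetonitrile at B3LYP-D3(BJ)/def2-SVP, in electronic energy, raises the barrier, counted from the reactant at its lowest located minimum, by 1.9 kcal/mol. For the second solvent, going from the gas phase to a conductor-like polarizable continuum model of toluene at B3LYP-D3(BJ)/def2-SVP, in electronic energy, moves the barrier, counted from the reactant at its lowest located minimum, by 0.8 kcal/mol, which counts as about the same, and going from the gas phase to the SMD (solvation model based on density) continuum model of toluene at B3LYP-D3(BJ)/def2-SVP, in electronic energy, raises the barrier, counted from the reactant at its lowest located minimum, by 1.4 kcal/mol.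

Where does the step lead? The step has a reaction energy of -3.0 kcal/mol in electronic energy between the minima at the two ends of the path at B3LYP-D3(BJ)/def2-SVP in the gas phase. It has a reaction energy of -0.5 kcal/mol in electronic energy between the minima at the two ends of the path at ωB97M-V/def2-TZVP//B3LYP-D3(BJ)/def2-SVP in the gas phase.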